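The forecaster pictured a single group transfer through a six-membered ring on seeing the two reactants. I lay out the structures for myself. The reactants are `[O:3]=[CH2:7]` and `CO[CH:5]([NH2:2])[CH2:1]N`. The products are `[H]/[N:2]=[CH:5]/OC` and `N[CH2:1][CH2:7][OH:3]`. I count the changes off the drawing. C7-C1 forms. O3-H2 forms. C1-C5 breaks. H2-N2 breaks. C5-N2 rises to a double bond. C7-O3 drops to a single bond. The six reacting atoms are H2, O3, C7, C1, C5 and N2, and they close a ring of six.

Now the forecast, step by step. The forecaster reasoned that the methoxy group on C5 would support the growing double bond to nitrogen. It reasoned that the amino group on C1 would steady the carbon being handed over. The forecaster judged the small carbonyl partner to be as willing an acceptor as any. Even so, the forecaster held that a carbon-carbon single bond should be a poor donor, and that moving a carbon atom through a ring should be costly. It therefore expected a barrier above those of ordinary ene additions. The forecaster thought the bonds traded would about balance in energy, so it expected a central transition state. It expected the hydrogen to sit between N2 and O3 in about equal measure. It expected the new carbon-carbon contact to be still long.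

I turn to the geometry. The calculation gives, for the saddle point, C7-C1 at 2.24 Å and O3-H2 at 1.58 Å and C1-C5 at 2.43 Å and H2-N2 at 1.06 Å at the transition state. I need a definition next: bond orders are Wiberg bond orders in the IAO basis and charges are IAO charges, at B3LYP-D3(BJ)/def2-SVP on the data set's geometries. The calculation gives a C7-C1 bond order of 0.40 at the transition state and a C1-C5 bond order of 0.30. For the hydrogen it gives an O3-H2 bond order of 0.16 and an H2-N2 bond order of 0.73. On how far the carbon bonds have come: C1-C5 has made 68% of its change in bond order, and C7-C1 has made 40% of its change in bond order. On the two bonds to hydrogen: O3-H2 has made 18% of its change in bond order, and H2-N2 has made 21% of its change in bond order. Over the whole ring, on average the four forming and breaking bonds stand at 37% of their change in bond order. The calculation also gives a synchronicity of 0.69 at the transition state.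

Now I need energies, and a convention for them: what follows is electronic energy at B3LYP-D3/TZVP in the gas phase wherever nothing else is named, with each barrier counted from the separate reactants, each as the data set optimised it on its own. The energies are the RGD1 data set's own, at B3LYP-D3/TZVP; the set assigned the saddle point to this reaction with a trained classifier and reports no path followed from it at a DFT level; bond orders and charges are ours, at B3LYP-D3(BJ)/def2-SVP on the data set's geometries. The calculation gives a barrier of 57.2 kcal/mol in electronic energy at B3LYP-D3/TZVP in the gas phase (above the separate reactants, each as the data set optimised it on its own). For the balance of the two sides it gives a reaction energy of -3.6 kcal/mol in electronic energy at B3LYP-D3/TZVP in the gas phase (between the molecules of the two sides, each as the data set optimised it on its own). For the way back it gives a reverse barrier of 60.9 kcal/mol in electronic energy at B3LYP-D3/TZVP in the gas phase (above the separate products, each as the data set optimised it on its own).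

I take the guesses one at a time. On the height: the blind forecast of 38.0 kcal/mol for the barrier in electronic energy at B3LYP-D3/TZVP in the gas phase (above the separate reactants, each as the data set optimised it on its own) came out 19.2 kcal/mol too low. On the position of the saddle point: the blind forecast that the transition state would be central does not hold: the saddle point is early. On the new carbon-carbon contact: the blind forecast of 2.15 Å for C7-C1 at the transition state came out 0.09 Å too short, which counts as a hit. On the hydrogen and its oxygen: the forecast of 1.30 Å for O3-H2 came out 0.28 Å too short. A second calculation, at the more reliable ωB97M-V/def2-TZVP//B3LYP-D3(BJ)/def2-SVP and with each molecule at its lowest located minimum, gives this step a forward barrier of 66.6 kcal/mol and a reaction energy of -8.7 kcal/mol.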